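Study notes, azide step. I start at the reactant end of the path, where every bond stands as drawn on the left: two separate molecules, the azide `N#Cc1cccc(N=[N+]=[N-])c1` and the alkene `C=CCC#N`. The whole step, with labels on the reacting atoms, is `N#Cc1cccc([N:1]=[N+:3]=[N-:5])c1.N#CC[CH:7]=[CH2:4]>>N#CC[C@@H:7]1[N:1](c2cccc(C#N)c2)[N:3]=[N:5][CH2:4]1`.

Left side first. The azide chain runs N1, N3, N5, with N1 bonded to a carbon of a benzene ring. That ring also carries a cyano group, meta to the azide. N3 has the formal positive charge and N5 the formal negative one. In the alkene, C7 and C4 share the double bond; C4 is the terminal methylene end, and C7 carries the cyanomethyl group. Neither cyano group takes part in the drawn change.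

Now the right side. N1 still holds the aryl ring, C7 still holds the cyanomethyl group, and the two ends of the azide chain are tied to the two alkene carbons. Two bonds form: N1-C7 and N5-C4. C7-C4 drops to a single bond, and N1-N3 drops to a single bond. Counting round the drawn product, N1, N3, N5, C4 and C7 make a ring of five atoms, with N3 and N5 joined by a double bond and no formal charge left on any nitrogen.

As drawn, from left to right, this step is a 1,3-dipolar cycloaddition of an azide to an alkene.

To follow this along the path I need a reference for energies and one for bonds. Here the level is B3LYP-D3(BJ)/def2-SVP in the gas phase, energies are told in electronic energy and a barrier is measured from the complex of the two partners, save where something else is named. The bond orders are of Wiberg's kind, in the IAO basis.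

Where on the path does the transition state lie? The transition state comes at 45% of the stretch of the path in which the bonds change. The atoms to watch there are N1, C7, N5 and C4. At 45% of the stretch of the path in which the bonds change, the electronic energy at B3LYP-D3(BJ)/def2-SVP in the gas phase is 18.9 kcal/mol above the complex of the two partners, with N1-C7 at 2.18 Å (bond order 0.31), N5-C4 at 2.07 Å (0.41).

How high is that climb? The path's own figure comes out as an 18.9 kcal/mol barrier in electronic energy above the complex of the two partners at B3LYP-D3(BJ)/def2-SVP in the gas phase. Beside it stands a 23.8 kcal/mol barrier in electronic energy above the complex of the two partners at ωB97M-V/def2-TZVP//B3LYP-D3(BJ)/def2-SVP in the gas phase.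

How far along in bond order is the transition state, counted over both forming bonds? At the transition state the two forming bonds stand, on average, at 37% of their change in bond order; under 40% counts as early and over 60% as late, so it is early; the per cent of the stretch measures something else, the place on the way. Along the path the bonds change in one stage.

On the far side of the saddle point, back to N1-C7 and N5-C4. At 96% of the stretch of the path in which the bonds change, the electronic energy at B3LYP-D3(BJ)/def2-SVP in the gas phase is 10.3 kcal/mol below the complex of the two partners, with N1-C7 at 1.65 Å (bond order 0.86), N5-C4 at 1.53 Å (0.96).

Note: the point at 96% of that stretch is not the path's end: its energy stands 10.4 kcal/mol above the minimum at the product end of the path. The step carries a -20.7 kcal/mol reaction energy in electronic energy between the minima at the two ends of the path at B3LYP-D3(BJ)/def2-SVP in the gas phase.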